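Notes to self on `CN1C[C:1]2(C)[O:5][N:6]2C1=O>>CN1C[C:1](C)=[O+:5][N:6]=C1[O-]`. Start with what sits around the reacting atoms in `CN1C[C:1]2(C)[O:5][N:6]2C1=O`. C1, O5 and N6 make up a three-membered ring that is fused to a five-membered ring. C1 carries a methyl group and a ring methylene, and that methylene leads on to the nitrogen bearing a methyl group. N6 is bonded to the carbonyl carbon, which in turn is bonded to that same methylated nitrogen. O5 has only C1 and N6 as neighbours.

Now the product, `CN1C[C:1](C)=[O+:5][N:6]=C1[O-]`. C1-N6 breaks, so the two fused rings open into one six-membered ring in which O5 links C1 and N6. C1-O5 rises to a double bond, with a formal positive charge drawn on O5. The former carbonyl oxygen is drawn with a formal negative charge, and N6 is drawn doubly bonded to the carbon that bears it. At the saddle point the reacting atoms form a ring of three atoms.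

The saddle point and the minima on both sides were optimised at B3LYP-D3(BJ)/def2-SVP; the other levels are single points on those geometries. Questions to keep open while reading on: how high is the barrier for opening this ring? How does the number move from one functional to the next? What does the reaction energy do across the same levels?

Convention before any energy: the level is B3LYP-D3(BJ)/def2-SVP in the gas phase and the energies are given in electronic energy, unless something else is named; a barrier is counted from the minimum at the reactant end of the path.

Barriers come next, and on the geometries optimised at B3LYP-D3(BJ)/def2-SVP, the saddle point's and those of the minima on both sides, the barrier in electronic energy above the minimum at the reactant end of the path in the gas phase comes to 40.2 kcal/mol at B3LYP/def2-SVP, 46.3 kcal/mol at M06-2X/def2-TZVP, 43.3 kcal/mol at ωB97M-V/def2-TZVP and 39.8 kcal/mol at B3LYP-D3(BJ)/def2-SVP.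

Reaction energies, taken level by level. Without the dispersion term the calculation gives a reaction energy of 23.2 kcal/mol in electronic energy between the minima at the two ends of the path at B3LYP/def2-SVP//B3LYP-D3(BJ)/def2-SVP in the gas phase. The geometry's own level gives a reaction energy of 22.9 kcal/mol in electronic energy between the minima at the two ends of the path at B3LYP-D3(BJ)/def2-SVP in the gas phase. Next the calculation gives a reaction energy of 30.1 kcal/mol in electronic energy between the minima at the two ends of the path at M06-2X/def2-TZVP//B3LYP-D3(BJ)/def2-SVP in the gas phase. The remaining level gives a reaction energy of 30.4 kcal/mol in electronic energy between the minima at the two ends of the path at ωB97M-V/def2-TZVP//B3LYP-D3(BJ)/def2-SVP in the gas phase.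

Now the shifts of the barrier against the geometry's own level, same order. As for the dispersion term, at B3LYP-D3(BJ)/def2-SVP, in electronic energy, the D3(BJ) dispersion term moves the barrier, counted from the minimum at the reactant end of the path, by 0.4 kcal/mol, which counts as about the same. For the next functional, going from B3LYP-D3(BJ)/def2-SVP to M06-2X/def2-TZVP//B3LYP-D3(BJ)/def2-SVP, in electronic energy in the gas phase, raises the barrier, counted from the minimum at the reactant end of the path, by 6.4 kcal/mol. For the remaining one, going from B3LYP-D3(BJ)/def2-SVP to ωB97M-V/def2-TZVP//B3LYP-D3(BJ)/def2-SVP, in electronic energy in the gas phase, raises the barrier, counted from the minimum at the reactant end of the path, by 3.4 kcal/mol.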